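Student: Which number is the barrier of this step?

Tutor: Let us begin with the drawing: `c1(nc2c(S[C@@H](CN2)c2ccccc2)[c:8](n1)[O-:6])N.[CH3:7][Cl:9]>>[CH3:7][O:6][c:8]1nc(N)nc2NC[C@H](Sc21)c1ccccc1.[Cl-:9]`. In the substrate, O6 bears the negative charge and sits on C8, a ring carbon with a ring nitrogen on one side and, on the other, the ring carbon that carries the sulfur. In the chloromethane, C7 carries three hydrogens and Cl9. Between reactants and products, O6-C7 forms and C7-Cl9 breaks, and Cl9 appears as chloride.

The drawing shows an SN2 attack on an alkyl halide by an aryloxide.

One saddle point lies between those two pictures, and several correct numbers belong to it. Your question splits in two: what kind of energy do we mean, and from where do we count?

We need a convention before any number: values are gas-phase electronic energy, counted from the separate molecules, except where stated. The energies and geometries are those of a neural network potential, OrbMol v2. On that convention, the computation returns a 6.5 kcal/mol barrier above the separate molecules, in electronic energy. The path began from a single initial conformer.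

Now take the kind of energy. The next kind available here is free energy, with its low modes treated after Grimme. That treatment places each vibration between an oscillator and a free rotor, and the softer the vibration, the closer to the rotor. The same saddle point then carries a 17.9 kcal/mol barrier above the separated molecules, in free energy (Grimme's treatment of low modes, 298 K, 1 atm). Put as a shift, on the scale of free energy, the barrier counted from the separate molecules is 11.4 kcal/mol higher than in electronic energy.

Now take the zero. So far the two partners have been counted as molecules apart. They also form a minimum of their own, held as one species, and this is a second zero. With it, the saddle point carries a 17.1 kcal/mol barrier above the partners' complex, in electronic energy. Set against the first figure, from the two partners' complex the electronic barrier is 10.6 kcal/mol higher than from the separated molecules. In free energy, the matching figure is an 18.1 kcal/mol barrier above the two partners' complex, in free energy. The potential imitates ωB97M-V in def2-TZVPD.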